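The step is drawn from the reactant `C[N:9]([SiH3:8])[C:3](OCc1ccccc1)=[O:4]` to the product `C/[N:9]=[C:3](\OCc1ccccc1)[O:4][SiH3:8]`. As drawn, from left to right, this step is a 1,3-shift of a silyl group from nitrogen to oxygen. The reactant is a carbamate. Its nitrogen N9 carries three groups: a methyl group, the silyl group through Si8, and the carbonyl carbon C3. Besides N9, that carbon bears the doubly bonded oxygen O4 and a second oxygen, which links C3 through a methylene carbon to a phenyl ring. Si8 has three hydrogens beside its bond to N9. N9 and O4 are both bonded to C3, so the two ends of the shift stand one atom apart. In the product, Si8 sits on O4: Si8-O4 is the new bond and Si8-N9 is gone. N9 now has two neighbours, the methyl carbon and C3, and N9-C3 rises to a double bond. C3-O4 drops to a single bond, and O4 now links C3 to Si8. Each of the two oxygens on C3 thus carries a group of its own, silyl on O4 and benzyl on the other. No formal charge stands on either side. One set of geometries, optimised at B3LYP-D3(BJ)/def2-SVP, serves both levels; each reaction energy is taken between the reactant and the product, each at its lowest located minimum; all energies are electronic energies in the gas phase. This step's reaction energy reads 13.8 kcal/mol at B3LYP-D3(BJ)/def2-SVP and 11.9 kcal/mol at ωB97M-V/def2-TZVP: a shift of -1.9 kcal/mol. For this class (198 counted steps), the median shift is -1.7 kcal/mol, with eight of ten between -2.9 kcal/mol and -1.3 kcal/mol; among those counted, this step lies inside that span. For a further step of this class, the class's rule gives that step's reaction energy at ωB97M-V/def2-TZVP as the one at B3LYP-D3(BJ)/def2-SVP less 1.7 kcal/mol, allowing 1.2 kcal/mol (how far that span reaches from its median); such a margin covers the move from one level to the other and says nothing of the error left at the second. On this step: 13.8 kcal/mol less 1.7 kcal/mol gives 12.1 kcal/mol, where ωB97M-V/def2-TZVP gives 11.9 kcal/mol; the difference, 0.2 kcal/mol, is inside the margin.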